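`c1c(cc(cc1[C@H]([O:9][C@H:7]1[CH2:2][CH2:6][CH2:5][N:3]([C:1]([c:8]2c(cc(cc2)C(O)=O)C)=O)[C@H:4]1[c:10]1ccccc1)CO)Cl)Cl`

The part that moves is the six-membered ring C5-C6-C2-C7-C4-N3, closed by the bond from N3 back to C5, in this molecule: `c1c(cc(cc1[C@H]([O:9][C@H:7]1[CH2:2][CH2:6][CH2:5][N:3]([C:1]([c:8]2c(cc(cc2)C(O)=O)C)=O)[C@H:4]1[c:10]1ccccc1)CO)Cl)Cl`.

No bond forms or breaks: this is a piperidine ring leaving its chair. N3 carries the carbonyl carbon C1, which joins an arene at C8; that arene also bears a methyl group and a carboxylic acid. The source of both geometries and energies is OrbMol v2 (a neural network potential). C4 bears a phenyl ring through C10, and its neighbour C7 bears the ether oxygen O9, whose arm holds a hydroxymethyl group and a dichlorophenyl ring. The chair is the one in which O9 on C7 is equatorial and C10 on C4 is axial. Whether this chair is the lower of the two was not computed.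

The forecaster began at N3, reasoning that the aroyl group held this nitrogen almost planar and tied its amide plane to the ring bond, which eased the torsional cost of leaving the chair relative to a simple cyclohexane. It took the phenyl on C4 to sit axial to escape strain against the amide carbonyl or the aryl group, and it judged that a twist-boat could keep that ring roughly perpendicular to the amide plane in a pseudoaxial position. O9 on C7 was gauche to C10, a relationship the forecaster thought the twist form could retain or slightly relax, leaving the adjacent strain little changed. The ortho-methyl aroyl group was judged twisted out of the amide plane and largely remote from the ring, even though C8 shadowed C4 and C5. The ether arm, it reasoned, had settled its contacts with the phenyl or the amide oxygen in the chair and would pay a small penalty on distortion, partly repaid by relief of the axial contacts of C10 with hydrogens on C2 and C5. On these grounds it placed the barrier a little under that of the parent ring and the twist-boat some way above the start.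

The calculation then followed the ring along its path. The two minima are a chair and a boat-like form. The angle sum at N3 moves from about 355° through 360° in the transition structure to about 360°, and at the saddle point the departure from flat about C1-N3 comes to about 0°.

The scale is gas-phase electronic energy, from the starting minimum. The ring crosses a 7.9 kcal/mol barrier. The path was followed from a single initial conformer. The step ends 3.8 kcal/mol above its start, and the profile gives 4.1 kcal/mol for the reverse step. The potential approximates ωB97M-V in def2-TZVPD. The guess for the barrier, 9.5 kcal/mol, lay 1.6 kcal/mol too high. On end minus start the forecaster offered 4.5 kcal/mol, which is 0.7 kcal/mol too high. This is the first leg of a ring inversion; the way on to the other chair was not computed.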